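At the reactant end of the path every bond still stands as it does on the left of this scheme: `O=C1CCC[CH:7]=[C:10]1F.C[C:1](=[O:9])[O:2][OH:8]>>O=C1CCC[C@H:7]2[C@:10]1(F)[O:8]2.C[C:1]([OH:9])=[O:2]`. As drawn, from left to right, this step is an epoxidation of an alkene by a peracid (the Prilezhaev reaction).

Two molecules meet here. The alkene partner, `O=C1CCC[CH:7]=[C:10]1F`, is a ketone built on a six-membered ring, with its carbon-carbon double bond between C7 and C10. C10 carries a fluorine and is bonded directly to the ketone carbon. C7 carries one hydrogen, and three methylene groups link it round the ring to the ketone carbon. The two alkene carbons are therefore different as drawn: one bears fluorine and the carbonyl group, the other bears hydrogen and a methylene group. The oxidant, `C[C:1](=[O:9])[O:2][OH:8]`, is a peracid with a methyl group on its carbonyl carbon C1. C1 holds O9 by a double bond and O2 by a single bond; O2 is joined to O8, and O8 carries H8.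

Reading across to the right-hand side, O8 is the atom that changes partners. It leaves O2 and its own hydrogen, and it ends up bonded to both alkene carbons. C7-O8 forms and C10-O8 forms, closing the epoxide `O=C1CCC[C@@H:7]2[O:8][C@:10]12F`. C7-C10 drops to a single bond. The fluorine stays on C10, the hydrogen stays on C7, and the ketone carbonyl next to C10 is drawn unchanged. O8-O2 breaks and O8-H8 breaks. H8 moves over to O9, where H8-O9 forms. At the other end of the peracid, O2-C1 rises to a double bond and C1-O9 drops to a single bond, so the two oxygens on C1 swap roles and the by-product is acetic acid, `C[C:1](=[O:2])[OH:9]`. The methyl group on C1 and the three methylene groups of the ring are the same on both sides. Counting up, three bonds form, two break and three further bonds change order, all in the one step drawn.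

How far a bond has come means the share that it has made of its change in Wiberg bond order between the path's two ends; energies are electronic, at B3LYP-D3(BJ)/def2-SVP, in the gas phase, counted from the complex of the two partners. The barrier comes to 25.2 kcal/mol, the reaction energy to -49.7 kcal/mol. At the saddle point C7-O8 measures 1.97 Å (bond order 0.37), C10-O8 measures 2.09 Å (bond order 0.26), H8-O9 measures 1.53 Å (bond order 0.20), O8-H8 measures 1.04 Å (bond order 0.66) and O8-O2 measures 1.87 Å (bond order 0.48). The 120 steps of its class, computed alike, have a median of 28% for how far the several forming and breaking bonds have come at the saddle point, and eight of ten lie between 23% and 32%; here it is 31% on the mean: this step lies at the upper edge of that span, within a point of its end. These steps split at their median reaction energy, -52.6 kcal/mol: the more downhill half has its saddle points at a median of 27%, the other half at 29%: in this class the bonds have come less far at the saddle points of the more downhill steps; this step is of the less downhill half. Taken class by class, 87 classes computed alike: the classes' saddle points lie at a median of 27% in the third with the most downhill median reaction energies (-107.9 kcal/mol to -31.5 kcal/mol), 39% in the middle third, 51% in the third at the uphill end (-9.5 kcal/mol to +39.7 kcal/mol); this step's class, at -52.6 kcal/mol, belongs to the first third; for related steps textbooks know this direction, the more downhill the earlier the saddle point, as the Hammond postulate. A next step of this step's class has 5 points to allow for around the class's median: eight of ten or more of its steps keep within that; less far the more downhill that next step is.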